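`CS[C:3]1=[C:9](C)[C@@H:8]2[C:6](=O)[O:2][C@H:4]1[C:11](C(F)(F)F)=[CH:1]2>>O=[C:6]=[O:2].CS[c:3]1[cH:4][c:11](C(F)(F)F)[cH:1][cH:8][c:9]1C`

`CO[C:11]1=[CH:1][C@@H:8]2[C:6](=O)[O:2][C@H:4]1[C:3](SC)=[C:9]2C>>CO[c:11]1[cH:1][cH:8][c:9](C)[c:3](SC)[cH:4]1.O=[C:6]=[O:2]`

The pair shown is made of two reactions of a single class: from left to right as drawn, a retro-Diels-Alder loss of carbon dioxide from the bicyclic adduct of a 2-pyrone and an alkyne each time.

The single change between the two structures is the group on C11: a trifluoromethyl group in the trifluoromethyl member, a methoxy group in the methoxy member. The left-hand side of each reaction is one bicyclic molecule. Its bridgehead carbons, C4 and C8, are joined by three bridges: C3 and C9 with a double bond between them, C11 and C1 with a double bond between them, and the lactone bridge of C6 and O2, with C6 as the carbonyl carbon. The right-hand side is two molecules: carbon dioxide, built from C6, O2 and the carbonyl oxygen, and a benzene ring built from C1, C3, C4, C8, C9 and C11.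

The same two bonds break in both members: C8-C6 and C4-O2. O2-C6 gains double-bond character and is the second double bond of carbon dioxide. C8-C1, C8-C9, C11-C4 and C4-C3 are single on the left-hand side and gain double-bond character in the benzene ring. C1-C11 and C9-C3 are double on the left-hand side and are ring bonds of the benzene ring on the right-hand side.

On the left-hand side the changed group sits on C11, next to C4, an end of the breaking C4-O2 bond, with C1 between C11 and C8, an end of the breaking C8-C6 bond. On the right-hand side it sits on C11 of the benzene ring, with C4 and C1 as neighbours.

Lower means more negative or less positive, and a lower member is named only where the two differ by more than 1.0 kcal/mol; the same structures, those optimised in the gas phase, are used in both media; right-hand side less left-hand side, taken between the separate, relaxed molecules of the two sides: that is either member's reaction energy; what is compared throughout is the electronic reaction energy at B3LYP-D3(BJ)/def2-SVP.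

The trifluoromethyl member's reaction energy in the gas phase amounts to -44.9 kcal/mol, the methoxy member's to -42.7 kcal/mol; the two differ by 2.2 kcal/mol, with the trifluoromethyl member the lower.

In a conductor-like polarizable continuum model of acetonitrile the reaction energy of the trifluoromethyl member is -42.5 kcal/mol and that of the methoxy member -40.5 kcal/mol: the trifluoromethyl member is lower in reaction energy by 2.0 kcal/mol.

On paper, the methoxy member's reaction forwards and the trifluoromethyl member's backwards add up to an exchange, whose energy is the methoxy member's reaction energy less the trifluoromethyl member's.

The step from the gas phase to the conductor-like model of acetonitrile changes the reaction energy of the trifluoromethyl member by +2.4 kcal/mol and that of the methoxy member by +2.2 kcal/mol: the difference goes from +2.2 kcal/mol to +2.0 kcal/mol, a change of 0.2 kcal/mol.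

From 245 reactions of this class 326 pairs were formed and counted: one reaction energy shifts by 3.1 kcal/mol and a pair's difference by 0.3 kcal/mol (median sizes); in eight pairs out of ten the difference changes by 0.5 kcal/mol at most; a lower member is named in the gas phase in 247 pairs; in the conductor-like model of acetonitrile that member stays lower in 234, gives way in none, and the call is too close in 13; this pair is part of that count.

On a further pair from this class, the difference in the conductor-like model of acetonitrile can be put equal to the one in the gas phase, a rule that is off by 0.5 kcal/mol or less eight times out of ten; in 234 of the 247 ranked pairs the lower member stays the same; the 0.3 kcal/mol of a difference compares with 3.1 kcal/mol for a reaction energy on its own: at least double; the accuracy of the continuum model is not what these counts test.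

The rule, applied to this pair, misses by 0.2 kcal/mol, within the 0.5 kcal/mol allowed; the trifluoromethyl member stays the lower member, in the gas phase and in the conductor-like model of acetonitrile.

How often such an estimate holds was counted on some computed cases of the class; for further cases it may hold less often.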